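`C/[N:4]=[C:9](\c1ccc(C#N)cc1)[O:6][c:5]1ccccc1>>C[N:4]([C:9](c1ccc(C#N)cc1)=[O:6])[c:5]1ccccc1`

`C/[N:4]=[C:9](\C(F)(F)F)[O:6][c:5]1ccccc1>>C[N:4]([C:9](C(F)(F)F)=[O:6])[c:5]1ccccc1`

The two reactions shown share their class: either one, taken from left to right as drawn, is a Chapman rearrangement.

The 4-cyanophenyl member and the trifluoromethyl member share one frame: each has a single molecule on either side, C9 is bonded to both N4 and O6, N4 carries a methyl group, and C5 is a carbon of an unsubstituted phenyl ring. The left-hand side of each reaction is an O-aryl imidate, with the phenyl ring bonded to oxygen. The right-hand side is a tertiary amide, with the phenyl ring bonded to nitrogen and C9 as its carbonyl carbon. For both members, the right-hand side has the new C5-N4 bond, and the C5-O6 bond is gone. In the drawings, C9-N4 drops to a single bond and O6-C9 rises to a double bond. The one group that is changed is the substituent on C9, and it stays on that atom on both sides. C9 is itself an atom whose bonds change, while C5 lies further off from this group, beyond N4 or O6. In the 4-cyanophenyl member, a ring carbon is bonded to C9, and the cyano group stands further off, at the para position of that ring. In the trifluoromethyl member, the carbon bonded to C9 bears three fluorine atoms.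

What is compared throughout is the electronic reaction energy at B3LYP-D3(BJ)/def2-SVP; the four numbers rest on the structures optimised in the gas phase; right-hand side less left-hand side, taken between the reactant and the product, each at its lowest located minimum: that is either member's reaction energy; which member has the lower, that is the more negative, reaction energy is said only for differences above 1.0 kcal/mol.

In the gas phase the reaction energy of the 4-cyanophenyl member is -22.6 kcal/mol and that of the trifluoromethyl member -21.7 kcal/mol; with a difference of 0.9 kcal/mol no lower member is named.

In a conductor-like polarizable continuum model of acetonitrile, -23.4 kcal/mol is computed as the reaction energy of the 4-cyanophenyl member, -24.7 kcal/mol as that of the trifluoromethyl member: a difference of 1.3 kcal/mol, and the trifluoromethyl member lies lower.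

On paper, the trifluoromethyl member's reaction forwards and the 4-cyanophenyl member's backwards add up to an exchange, whose energy is the trifluoromethyl member's reaction energy less the 4-cyanophenyl member's.

As the medium changes, the 4-cyanophenyl member's reaction energy shifts by -0.8 kcal/mol, the trifluoromethyl member's by -3.0 kcal/mol; with its sign, the difference is +0.9 kcal/mol before and -1.3 kcal/mol after the change, 2.2 kcal/mol apart.

In this class, where 178 pairs of 132 reactions are counted, by size, reaction energies shift by 1.3 kcal/mol in the median and differences change by 0.3 kcal/mol; eight in ten differences change by no more than 0.9 kcal/mol; a lower member can be named in the gas phase in 67 pairs: in the conductor-like model of acetonitrile the same member is lower in 47, the other in 1, and the call is too close in 19; this pair was itself counted.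

Given a further pair from this class, estimate the difference in the conductor-like model of acetonitrile by the one in the gas phase; eight times out of ten the two lie within 0.9 kcal/mol; in 47 of the 67 ranked pairs the lower member stays the same; for a single reaction energy the median shift is 1.3 kcal/mol, two times the difference's 0.3 kcal/mol or more; what is measured is the change of medium, not the error of the continuum model.

For this pair the rule is off by 2.2 kcal/mol, a miss outside the 0.9 kcal/mol that covers eight pairs in ten; and a ranking is possible in the conductor-like model of acetonitrile (the trifluoromethyl member lower) but not in the gas phase.

How often such an estimate holds was counted on some computed cases of the class; for further cases it may hold less often.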